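`C[C:2](=[O:5])[O:1][CH2:7][CH2:9]c1ncco1>>C[C:2]([OH:5])=[O:1].c1coc([CH:9]=[CH2:7])n1`

`CN(C)C(=O)[CH2:9][CH2:7][O:1][C:2](C)=[O:5]>>C[C:2]([OH:5])=[O:1].CN(C)C(=O)[CH:9]=[CH2:7]`

One class holds both reactions shown: taken from left to right as drawn, either one is an ester pyrolysis (syn elimination of an acid from a carboxylic or carbonic ester).

In both reactions the left-hand side is one molecule, an acetate ester, and the right-hand side is two molecules, acetic acid and an alkene. In both esters the carbonyl carbon C2 carries the carbonyl oxygen O5 and the ester oxygen O1; O1 is bonded to the methylene carbon C7, and C7 to C9, which holds H9. The same bonds change in the oxazol-2-yl member and the dimethylcarbamoyl member. H9-O5 forms, and H9-C9 and C7-O1 break. C9-C7 rises to a double bond, O1-C2 rises to a double bond and C2-O5 drops to a single bond, so that C2, O1, O5 and H9 belong to the acid, and C7 and C9 to the alkene. The one group that is changed stands on C9: an oxazol-2-yl ring, bonded through its carbon between the ring nitrogen and the ring oxygen, in the oxazol-2-yl member, and a dimethylcarbamoyl group, bonded through its carbonyl carbon, in the dimethylcarbamoyl member. On each side it sits directly on an atom whose bonds change: on the left-hand side on the carbon that holds H9, on the right-hand side on the alkene carbon C9, double-bonded to C7.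

Neither the kind of energy nor the medium changes: each number is an electronic reaction energy in the gas phase; lower means further towards the negative; at 1.0 kcal/mol or less apart, two reaction energies are too close to call; reactants and products keep the structures optimised at B3LYP-D3(BJ)/def2-SVP, at whichever level their energy is computed; either member's reaction energy is a difference between the separate, relaxed molecules of the two sides: right-hand side less left-hand side.

At B3LYP/def2-SVP the oxazol-2-yl member shows a reaction energy of 12.7 kcal/mol, the dimethylcarbamoyl member one of 16.9 kcal/mol, so that the oxazol-2-yl member lies 4.2 kcal/mol lower.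

At B3LYP-D3(BJ)/def2-SVP, 17.4 kcal/mol is computed as the reaction energy of the oxazol-2-yl member, 20.7 kcal/mol as that of the dimethylcarbamoyl member, so that the oxazol-2-yl member lies 3.3 kcal/mol lower.

The dimethylcarbamoyl member's reaction energy less the oxazol-2-yl member's equals the energy of an exchange on paper, in which the dimethylcarbamoyl member's reaction runs forwards and the oxazol-2-yl member's backwards.

On going from B3LYP/def2-SVP to B3LYP-D3(BJ)/def2-SVP the reaction energy of the oxazol-2-yl member shifts by +4.7 kcal/mol, the one of the dimethylcarbamoyl member by +3.8 kcal/mol; the difference between the two changes by 0.9 kcal/mol, from +4.2 kcal/mol to +3.3 kcal/mol.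

The count for this class covers 156 pairs built from 168 reactions: signs aside, the median is 4.5 kcal/mol for a reaction energy's shift and 0.3 kcal/mol for a difference's change, and 1.0 kcal/mol bounds the change in eight pairs out of ten; of 85 pairs with a lower member at B3LYP/def2-SVP, that member is still the lower at B3LYP-D3(BJ)/def2-SVP in 77, the other one in none, and the call is too close in 8; this pair is part of that count.

If a further pair from the class is to be judged, carry the difference at B3LYP/def2-SVP over unchanged; eight times out of ten the difference at B3LYP-D3(BJ)/def2-SVP lies within 1.0 kcal/mol of that; the lower member stays the lower in 77 of 85 pairs that can be ranked; for a single reaction energy the median shift is 4.5 kcal/mol, two times the difference's 0.3 kcal/mol or more; agreement between the two settings is counted; the accuracy of either level is a separate matter.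

Held against that rule, this pair's difference changes by 0.9 kcal/mol, within the rule's 1.0 kcal/mol; the oxazol-2-yl member stays the lower member, at B3LYP/def2-SVP and at B3LYP-D3(BJ)/def2-SVP.

How often such an estimate holds was counted on some computed cases of the class; for further cases it may hold less often.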